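`O=[N+]([O-])c1cccc([C:9]2=[C:7](C(F)(F)F)[CH2:5][C:3](=[O:4])[CH2:8]2)c1>>[O+:4]#[C-:3].O=[N+]([O-])c1cccc([C:9](=[CH2:8])[C:7](C(F)(F)F)=[CH2:5])c1`

`FC(F)(F)[C:7]1=[C:9](c2ncco2)[CH2:8][C:3](=[O:4])[CH2:5]1>>[O+:4]#[C-:3].FC(F)(F)[C:7]([C:9](c1ncco1)=[CH2:8])=[CH2:5]`

The pair shown is made of two reactions of a single class: from left to right as drawn, a cheletropic loss of carbon monoxide from a cyclic ketone to a diene each time.

Same in both the 3-nitrophenyl member and the oxazol-2-yl member: one molecule on the left-hand side, a cyclic ketone with a five-membered ring, and two molecules on the right-hand side. Round the ring: C3 is the carbonyl carbon, double-bonded to O4, and it stands between the methylene carbons C5 and C8. C5 is bonded to C7, C8 to C9, and C7 and C9 share the ring double bond. C7 carries a trifluoromethyl group. On the right-hand side, C3 and O4 make up carbon monoxide, and the other molecule is the open chain C8, C9, C7, C5, a diene with methylene ends at C8 and C5.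

Bond changes, told once for both: C8-C3 and C5-C3 break, and no pair of atoms gets a link it lacked on the left-hand side. C8-C9 and C7-C5, single on the left-hand side, are double on the right-hand side. C9-C7 drops to a single bond. C3-O4, double in the ketone, is triple in carbon monoxide.

The one group changed from member to member is the one on C9: a 3-nitrophenyl ring in the 3-nitrophenyl member, an oxazol-2-yl ring in the oxazol-2-yl member. On the left-hand side it stands on a ring carbon of the double bond. On the right-hand side it stands on an inner carbon of the diene. C8-C9 and C9-C7 both end at C9, so on each side the group sits directly on an atom whose bonds change.

Neither the kind of energy nor the level changes: each number is an electronic reaction energy at B3LYP-D3(BJ)/def2-SVP; right-hand side less left-hand side, taken between the separate, relaxed molecules of the two sides: that is either member's reaction energy; which member has the lower, that is the more negative, reaction energy is said only for differences above 1.0 kcal/mol; the structures of reactants and products were optimised once, in the gas phase, and both media use them. The 3-nitrophenyl member has a reaction energy of 32.1 kcal/mol in the gas phase, the oxazol-2-yl member one of 34.3 kcal/mol; the two differ by 2.2 kcal/mol, with the 3-nitrophenyl member the lower. The 3-nitrophenyl member's reaction energy in a conductor-like polarizable continuum model of toluene amounts to 33.7 kcal/mol, the oxazol-2-yl member's to 35.6 kcal/mol: the 3-nitrophenyl member is lower in reaction energy by 1.9 kcal/mol. The difference, the oxazol-2-yl member's reaction energy less the 3-nitrophenyl member's, is what a formal exchange would cost or give: the oxazol-2-yl member's reaction forwards together with the 3-nitrophenyl member's backwards. From the gas phase to the conductor-like model of toluene, +1.6 kcal/mol is the shift of the 3-nitrophenyl member's reaction energy and +1.3 kcal/mol that of the oxazol-2-yl member's; that takes the difference from +2.2 kcal/mol to +1.9 kcal/mol: a change of 0.3 kcal/mol. From 264 reactions of this class 320 pairs were formed and counted: by size, reaction energies shift by 1.3 kcal/mol in the median and differences change by 0.2 kcal/mol; eight in ten differences change by no more than 0.4 kcal/mol; a lower member is named in the gas phase in 192 pairs; in the conductor-like model of toluene that member stays lower in 178, gives way in none, and the call is too close in 14; that count includes this pair. In the case of one more pair from this class, the difference in the conductor-like model of toluene can be put equal to the one in the gas phase, a rule that is off by 0.4 kcal/mol or less eight times out of ten; in 178 of the 192 ranked pairs the lower member stays the same; for a single reaction energy the median shift is 1.3 kcal/mol, two times the difference's 0.2 kcal/mol or more; the accuracy of the continuum model is not what these counts test. For this pair the rule is off by 0.3 kcal/mol, a miss within the 0.4 kcal/mol that covers eight pairs in ten; and the 3-nitrophenyl member keeps the lower reaction energy from the gas phase to the conductor-like model of toluene.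

How often such an estimate holds was counted on some computed cases of the class; for further cases it may hold less often.

With the geometries unchanged, a better level, ωB97M-V/def2-TZVP, gives gas-phase reaction energies of +25.6 kcal/mol for the 3-nitrophenyl member and +27.4 kcal/mol for the oxazol-2-yl member.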